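Bonds to track across `CC1(C)C[CH:9]([Se@@:1](C)=[O:6])[CH2:5]1>>C[Se:1][OH:6].CC1(C)C[CH:9]=[CH:5]1`: H5-O6 has to form, while H5-C5 and C9-Se1 have to break. The step drawn here, read from left to right, is a selenoxide syn elimination. The reactant `C[Se@@:1](=[O:6])[CH:9]1CC(C)(C)[CH2:5]1` is a cyclobutane with four ring carbons, one of them carrying two methyl groups. C9 is the ring carbon bearing selenium and one hydrogen. Se1 carries a methyl group and the doubly bonded O6, and it is a stereocentre as drawn. C5 is a ring methylene joined to C9 and to the dimethyl carbon, and H5 is one of its two hydrogens. One product is `C[Se:1][OH:6]`, where O6 now bears the former H5 and is singly bonded to Se1. The other is the cyclobutene `CC1(C)[CH:5]=[CH:9]C1`: C5-C9 rises to a double bond, and C5 and C9 each bear one hydrogen. Electronic energies in the gas phase, barriers from the reactant at its lowest located minimum; both levels on geometries from B3LYP-D3(BJ)/def2-SVP. +1.0 kcal/mol: by so much this step's barrier moves from M06-2X/def2-TZVP, 28.7 kcal/mol, to ωB97M-V/def2-TZVP, 29.7 kcal/mol. In its class the 151 steps computed alike have a median move of +0.7 kcal/mol; between +0.4 kcal/mol and +1.1 kcal/mol fall eight of ten moves: this step lies inside that span. Take the barrier at M06-2X/def2-TZVP of a next step computed alike and add the median of its class; the barrier at ωB97M-V/def2-TZVP should lie within 0.4 kcal/mol of that: it held in eight of ten or more of these steps. With no median added, this step's two barriers, 28.7 kcal/mol and 29.7 kcal/mol, are 1.0 kcal/mol apart; the sum comes to 29.4 kcal/mol with the median, 0.3 kcal/mol away: within the allowance. This step belongs to the 151 steps counted.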